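Take the reaction as drawn, and read it with me from left to right: `Clc1cccc(/[CH:2]=[S+:6]/[O-:9])c1.CS[CH:7]=[CH2:4]>>CS[C@H:7]1[C@@H:2](c2cccc(Cl)c2)[S:6][O:9][CH2:4]1`. Begin with what sits on the reacting atoms. C2 carries one hydrogen and a benzene ring with a chlorine at the meta position, and you see C2 double-bonded to S6. S6 stands next to C2, carries a positive formal charge and is bonded to O9, which carries a negative formal charge. So the left partner offers you a chain of three atoms, C2, S6 and O9, with C2 and O9 at its ends. In the right partner, C7 carries one hydrogen and a methylthio group, and C7 is double-bonded to C4, a methylene end. What kind of step is this? As drawn, from left to right, this step is a 1,3-dipolar cycloaddition of a sulfine (a thiocarbonyl oxide) to an alkene.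

Now read the right side of the arrow. C2 is joined to C7 and O9 is joined to C4, so a ring closes through C2, S6, O9, C4 and C7, five atoms in all. Two bonds form, C2-C7 and O9-C4. C2-S6 drops to a single bond, and C7-C4 drops to a single bond. On the right, S6 and O9 carry no formal charge. The methylthio group stays on C7 and the chlorinated ring stays on C2, so these two substituents end up on neighbouring ring carbons, and both carbons are drawn with a fixed configuration. The transition state on this path is the endo one, with the methylthio group as the reference.

Two conventions, and then we walk the path. Note that what follows is electronic energy at B3LYP-D3(BJ)/def2-SVP in the gas phase wherever nothing else is named, with each barrier counted from the complex of the two partners. Note also that the bond orders are of Wiberg's kind, in the IAO basis. Keep your eye on the pairs C2 with C7 and O9 with C4: at 2% of the stretch of the path in which the bonds change the electronic energy at B3LYP-D3(BJ)/def2-SVP in the gas phase is 5.2 kcal/mol above the complex of the two partners, with C2-C7 at 2.80 Å (bond order 0.04), O9-C4 at 2.52 Å (0.07). Where does the transition state lie? The transition state comes at 48% of the stretch of the path in which the bonds change. How high is the climb to it? In the calculation the climb comes out as a barrier of 15.8 kcal/mol in electronic energy above the complex of the two partners at B3LYP-D3(BJ)/def2-SVP in the gas phase. Beside it stands a barrier of 24.8 kcal/mol in electronic energy above the complex of the two partners at ωB97M-V/def2-TZVP//B3LYP-D3(BJ)/def2-SVP in the gas phase. How far have the bond changes come there? Judged by how far the bond changes have come at the transition state, 38% on average (under 40% early, over 60% late), the transition state is early; the per cent of the stretch says where it lies on the way, which is another measure. The path runs in one stage. Now turn back to C2-C7 and O9-C4, the two new bonds: at 97% of the stretch of the path in which the bonds change the electronic energy at B3LYP-D3(BJ)/def2-SVP in the gas phase is 19.0 kcal/mol below the complex of the two partners, with C2-C7 at 1.78 Å (bond order 0.86), O9-C4 at 1.46 Å (0.94). The point at 97% of that stretch is not the path's end: its energy stands 10.6 kcal/mol above the minimum at the product end of the path. The calculation gives a -29.6 kcal/mol reaction energy in electronic energy between the minima at the two ends of the path at B3LYP-D3(BJ)/def2-SVP in the gas phase.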